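Start at the reactant end of the path, before any bond has started to change. Two separate molecules stand there, and the step that joins them runs `CCC[C:1](=[C:10]=[O:4])[C:3](C)=[O:8].CO[C:7]#[CH:2]>>CCC[c:1]1[c:10](=[O:4])[cH:2][c:7](OC)[o:8][c:3]1C`. As drawn, from left to right, this step is a [4+2] cycloaddition of an alpha-oxoketene with an alkyne to a 4H-pyran-4-one.

Take the ketene, `CCC[C:1](=[C:10]=[O:4])[C:3](C)=[O:8]`. C1 carries three things: a double bond to C10, a propyl group and an acetyl group. C10 is the ketene carbon, with O4 doubly bound to it, so C1, C10 and O4 form a chain of two cumulated double bonds. The acetyl group joins C1 through C3, and C3 carries a methyl group and the carbonyl oxygen O8. On this side the reacting atoms therefore stand in one chain: O8, C3, C1, C10.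

Now the alkyne, `[CH:2]#[C:7]OC`. Its triple bond runs between C7 and C2. C7 carries the methoxy group, and C2 carries a hydrogen atom.

What has to happen between these two molecules? Two new bonds form, both between the partners. O8-C7 joins the acetyl oxygen to the alkyne carbon with the methoxy group. C10-C2 joins the ketene carbon to the alkyne carbon with the hydrogen. No bond breaks outright in the drawing, and nothing leaves: the product holds every atom of both molecules. The rest is a reshuffling of double bonds. C3-C1 rises to a double bond. O8-C3 drops to a single bond, and C1-C10 drops to a single bond as well. C7-C2 is drawn triple in the alkyne and double in the product.

Where does each group end up? The product, `CCC[c:1]1[c:3](C)[o:8][c:7](OC)[cH:2][c:10]1=[O:4]`, has a ring of six atoms: C1, C10, C2, C7, O8 and C3. O8 is the ring oxygen, between C3 and C7. C10 is the ring carbonyl carbon and keeps O4. Beside it, C1 holds the propyl group. C3 holds the methyl group of the old acetyl group, C7 holds the methoxy group, and C2, between C7 and C10, holds its hydrogen.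

How far have the two new bonds come when the path crosses its saddle point?

Energies are electronic, at B3LYP-D3(BJ)/def2-SVP in the gas phase, counted from the complex of the two partners; how far a bond has come means the share made of its change in Wiberg bond order between the path's two ends. 13.3 kcal/mol up to the saddle point, -69.7 kcal/mol from end to end of the path. The saddle point has O8-C7 at 2.61 Å (bond order 0.03) and C10-C2 at 2.10 Å (bond order 0.31). At the saddle point the two forming bonds have come 15% of their way on the mean; its class, 244 steps computed alike, has a median of 24%, with eight of ten from 15% to 27%: this step lies at the lower edge of that span, within a point of its end. Up to a reaction energy of -58.4 kcal/mol, their median, these steps make up the more downhill half, with saddle points at a median of 23%; the other half at 25%: in this class the bonds have come less far at the saddle points of the more downhill steps; this step is of the more downhill half. Its class beside two others computed alike, in the order of their median reaction energies; each gives that median and the median of how far the bonds have come at the saddle points: this step's own class, 244 steps: -58.4 kcal/mol, 24%; 202 steps of the kind a 1,3-dipolar cycloaddition of an azimine to an alkene: -29.3 kcal/mol, 39%; 182 steps of the kind a loss of carbon monoxide from a pyrrole-2,3-dione to an imidoylketene: +37.8 kcal/mol, 74%. In 0 of every 100 steps of this step's class the bond that stands in O8-C7's place is further along at the saddle point than the one in C10-C2's, in 67 the other way round; in 33 the two are level or no call can be made; in this step C10-C2 is the further along. In this step's class the bonds have come within 9 points of the class's median in eight of ten or more of the steps: so much to allow for on a next step of the class; less far the more downhill that next step is. At the more reliable ωB97M-V/def2-TZVP the median reaction energy for the loss of carbon monoxide from a pyrrole-2,3-dione to an imidoylketene would be about +29 kcal/mol in place of +37.8 kcal/mol.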